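How far can one group on a ring move the barrier for losing carbon monoxide? You have two rings in front of you: the isopropyl member `CC(C)[C:3]1=[C:4](Cl)[C:10](=[O:8])[C:9](=[O:5])[O:2]1` and the phenoxy member `[O:5]=[C:9]1[O:2][C:3](Oc2ccccc2)=[C:4](Cl)[C:10]1=[O:8]`. Each ring has five atoms. Walk round it with me. O2 is bonded to C3 and C9; C9 carries O5 as a carbonyl and is joined to C10; C10 carries O8 and is joined to C4; C4 carries the chlorine and has a double bond to C3.

What has to happen? C9 leaves with O5 as carbon monoxide, and O2-C9 and C9-C10 both break. Meanwhile O2-C3 rises to a double bond, C4-C3 drops to a single bond, C10-C4 rises to a double bond and C9-O5 rises to a triple bond. With labels on the isopropyl member, the step is `CC(C)[C:3]1=[C:4](Cl)[C:10](=[O:8])[C:9](=[O:5])[O:2]1>>CC(C)[C:3]([C:4](Cl)=[C:10]=[O:8])=[O:2].[C-:9]#[O+:5]`.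

What has been changed? Just the group on C3: isopropyl in one member, phenoxy in the other. And where does that group sit? C3 gains no neighbour and loses none, but it is bonded to O2, the atom that parts from C9. The group therefore stands next to one end of a breaking bond. What does the swap do to the barrier, and what does it do to each breaking bond?

Take the barrier. Energies are given in electronic energy at ωB97M-V/def2-TZVP//B3LYP-D3(BJ)/def2-SVP in the gas phase, unless something else is named, and a barrier is counted from the reactant at its lowest located minimum. In the calculation, going from the isopropyl member to the phenoxy member lowers the barrier in electronic energy above the reactant at its lowest located minimum at ωB97M-V/def2-TZVP//B3LYP-D3(BJ)/def2-SVP in the gas phase by 10.7 kcal/mol, from 31.0 kcal/mol to 20.3 kcal/mol.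

Now look at each transition state, one bond at a time. By bond order is meant the Wiberg bond order in the IAO basis, at B3LYP-D3(BJ)/def2-SVP. Begin at O2-C9, the bond with an end on the neighbour of C3: O2-C9 at the transition state of the isopropyl member, 2.16 Å, and that bond at the transition state of the phenoxy member, 2.16 Å, are about the same. Then turn to C9-C10, on the other side of the departing carbon: C9-C10 at the transition state of the isopropyl member, 2.16 Å, is longer than that bond at the transition state of the phenoxy member, 2.03 Å.

How far have the two bonds come in bond order? The mean share of their change in bond order that the two breaking bonds have made at the transition state of the isopropyl member, 74%, is larger than that at the transition state of the phenoxy member, 68%. Inside the phenoxy member, which of the two is further along? O2-C9 is further along than C9-C10 at the transition state of the phenoxy member. And where on the path do the two saddle points stand? The transition state is late in both members. How evenly do the two bonds break? The synchronicity at the transition state of the isopropyl member, 0.90, is larger than that at the transition state of the phenoxy member, 0.82.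

Where does the step end, once carbon monoxide has parted from the open chain? You can read that from the two reaction energies: the reaction energy in electronic energy between the separate, relaxed molecules of the two sides at ωB97M-V/def2-TZVP//B3LYP-D3(BJ)/def2-SVP in the gas phase for the phenoxy member, 6.8 kcal/mol, is lower than that for the isopropyl member, 19.0 kcal/mol.

Here is the same pair of barriers from the calculation that produced the geometries: the barrier in electronic energy above the reactant at its lowest located minimum at B3LYP-D3(BJ)/def2-SVP in the gas phase for the isopropyl member, 30.7 kcal/mol, is higher than that for the phenoxy member, 21.1 kcal/mol.

Does the barrier go along with the C9-C10 distance at the transition state in this pair?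

In this pair the lower barrier in electronic energy above the reactant at its lowest located minimum at ωB97M-V/def2-TZVP//B3LYP-D3(BJ)/def2-SVP in the gas phase goes with the shorter C9-C10 distance at the transition state.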